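Note to self, ring first: at the saddle point of `F/[CH:6]=[CH:8]/[CH:1]=[CH2:4].c1cc(C[CH:2]=[O:3])ccn1>>F[C@H:6]1[CH:8]=[CH:1][CH2:4][O:3][C@H:2]1Cc1ccncc1` the reacting atoms form a ring of six atoms, C6, C8, C1, C4, O3 and C2, and the saddle point is endo. As drawn, from left to right, this step is a hetero-Diels-Alder reaction of a diene with a heterodienophile.

Reading the structures: the diene `[CH2:4]=[CH:1]/[CH:8]=[CH:6]/F` runs C6, C8, C1, C4, with fluorine on C6 and a methylene end at C4. The other molecule, `[O:3]=[CH:2]Cc1ccncc1`, brings the aldehyde carbon C2 and its oxygen O3, and a methylene group links C2 to a pyridine ring. C6-C2 forms and C4-O3 forms. C2-O3 drops to a single bond, C6-C8 and C1-C4 each drop to a single bond, and C8-C1 rises to a double bond. The product `F[C@H:6]1[CH:8]=[CH:1][CH2:4][O:3][C@H:2]1Cc1ccncc1` is a six-membered ring holding one oxygen, with fluorine on C6 and the pyridine arm on C2.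

The saddle point and the minima on both sides were optimised at B3LYP-D3(BJ)/def2-SVP, and every other level in these notes is a single point on those geometries. How high is the barrier at the geometry's own level? What does each single point give for this same saddle point? How large is each shift, and which way does it go?

For the energies, unless something else is named, barriers are counted from the separated molecules and given in electronic energy, in the gas phase, at B3LYP-D3(BJ)/def2-SVP. The step starts from a 17.0 kcal/mol barrier in electronic energy above the separated molecules at B3LYP-D3(BJ)/def2-SVP in the gas phase. The first single point brings a 24.0 kcal/mol barrier in electronic energy above the separated molecules at M06-2X/def2-TZVP//B3LYP-D3(BJ)/def2-SVP in the gas phase. Same basis set, another functional: the calculation has a 25.3 kcal/mol barrier in electronic energy above the separated molecules at ωB97X-D/def2-TZVP//B3LYP-D3(BJ)/def2-SVP in the gas phase. Same functional, another basis set: here the step shows a 23.4 kcal/mol barrier in electronic energy above the separated molecules at ωB97X-D/6-311+G(d,p)//B3LYP-D3(BJ)/def2-SVP in the gas phase.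

Now the other end of the path, the product against the two starting molecules. The geometry's own level has a reaction energy that comes to -28.4 kcal/mol in electronic energy between the separate, relaxed molecules of the two sides at B3LYP-D3(BJ)/def2-SVP in the gas phase. The first single point comes with a reaction energy that comes to -30.1 kcal/mol in electronic energy between the separate, relaxed molecules of the two sides at M06-2X/def2-TZVP//B3LYP-D3(BJ)/def2-SVP in the gas phase. The second has a reaction energy that comes to -27.6 kcal/mol in electronic energy between the separate, relaxed molecules of the two sides at ωB97X-D/def2-TZVP//B3LYP-D3(BJ)/def2-SVP in the gas phase. The third has a reaction energy that comes to -29.3 kcal/mol in electronic energy between the separate, relaxed molecules of the two sides at ωB97X-D/6-311+G(d,p)//B3LYP-D3(BJ)/def2-SVP in the gas phase.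

Last, the barrier shifts against the geometry's own level, single points in the same order. For the first, going from B3LYP-D3(BJ)/def2-SVP to M06-2X/def2-TZVP//B3LYP-D3(BJ)/def2-SVP, in electronic energy in the gas phase, raises the barrier, counted from the separated molecules, by 7.0 kcal/mol. For the second, going from B3LYP-D3(BJ)/def2-SVP to ωB97X-D/def2-TZVP//B3LYP-D3(BJ)/def2-SVP, in electronic energy in the gas phase, raises the barrier, counted from the separated molecules, by 8.3 kcal/mol. And for the third, going from B3LYP-D3(BJ)/def2-SVP to ωB97X-D/6-311+G(d,p)//B3LYP-D3(BJ)/def2-SVP, in electronic energy in the gas phase, raises the barrier, counted from the separated molecules, by 6.4 kcal/mol.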